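Which bonds change in `c1ccc(C[N+:7](=[CH2:3])[CH-:10]/[CH:6]=[CH:8]\[CH3:4])cc1>>c1ccc(C[N:7]([CH3:3])/[CH:10]=[CH:6]\[CH:8]=[CH2:4])cc1`, and how high is the barrier of this step?

Start with the bonds that have to be made and broken: H4-C3 forms and H4-C4 breaks. The step drawn here, read from left to right, is a [1,6] shift of hydrogen from a methyl group, cis to the dipole on the far carbon of the vinyl group, to the methylene end of a vinyl azomethine ylide, giving an N-methyl-1-aminodiene.

Look at the reactant next. N7 bears the formal positive charge and a benzyl group, and it is double-bonded to C3, which carries two hydrogens. C10 bears the formal negative charge and one hydrogen, and it is joined to N7 on one side and to C6 on the other. C6 and C8 share the double bond of the vinyl group. C4 stands on C8 as the methyl group, and H4 is one of its three hydrogens.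

The four heavy-atom bonds change as well. N7-C3 drops to a single bond, and C8-C6 drops to a single bond. C6-C10 rises to a double bond, and C4-C8 rises to a double bond. The product carries no formal charges: C3 is now a methyl group on N7, C4 is a terminal methylene, and the new diene runs from C10 to C4 with N7 on C10.

Both barriers count from the reactant at its lowest located minimum, at B3LYP-D3(BJ)/def2-SVP in the gas phase, with geometries and harmonic frequencies of that level; in this class one molecule passes through the saddle point.

At absolute zero the vibrations still hold energy, the zero-point energy; its change up to the saddle point corrects the electronic barrier.

This step's barrier goes from 5.6 kcal/mol in electronic energy to 4.2 kcal/mol with zero-point energy: by -1.4 kcal/mol.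

127 steps counted for the class: a median correction of -1.6 kcal/mol, four in five between -2.1 kcal/mol and -1.2 kcal/mol; this step's correction lies inside that range.

For a further step of the class: its electronic barrier less 1.6 kcal/mol, margin 0.5 kcal/mol: enough in at least four of five counted steps.

What the median correction gives here, 4.0 kcal/mol, misses the computed 4.2 kcal/mol by 0.2 kcal/mol: inside the margin.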